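In `Clc1ccc([C:1]#[N+:2][S-:8])cc1.CS[CH:3]=[CH2:4]>>CS[C@@H:3]1[S:8][N:2]=[C:1](c2ccc(Cl)cc2)[CH2:4]1` two bonds have to be made, C1-C4 and S8-C3, and no bond is broken outright. C1-N2 is drawn triple on the left and double on the right, and C4-C3 is drawn double on the left and single on the right. As drawn, from left to right, this step is a 1,3-dipolar cycloaddition of a nitrile sulfide to an alkene. The nitrile sulfide `[S-:8][N+:2]#[C:1]c1ccc(Cl)cc1` is a chain of three heavy atoms, C1, N2 and S8, with the triple bond between C1 and N2. Its formal positive charge stands on N2 and its formal negative charge on S8, the terminal atom, which carries nothing further. C1 carries a benzene ring with a chlorine para to the point of attachment, and no hydrogen. The alkene `[CH2:4]=[CH:3]SC` is methyl vinyl sulfide: C3 carries one hydrogen and a methylthio group, and C4 is a methylene end with two hydrogens. The sulfur of the methylthio group stays bonded to C3 and to its methyl group, outside the bond changes. The ends of the three-atom chain meet the two alkene carbons in one orientation as drawn: C1 with C4, the methylene end, and S8 with C3, the carbon carrying the methylthio group. N2 takes no new neighbour and remains between C1 and S8. The product `CS[C@H:3]1[CH2:4][C:1](c2ccc(Cl)cc2)=[N:2][S:8]1` is neutral, with no formal charges, and what is new in it is a five-membered ring of three carbons, one nitrogen and one sulfur. C3 is now a stereocentre, drawn as one configuration. Gas phase, electronic energies, barriers from the complex of the two partners; the geometries come from B3LYP-D3(BJ)/def2-SVP. From the separated molecules this step's barrier at B3LYP-D3(BJ)/def2-SVP reads 1.3 kcal/mol; they first bind to a complex 10.4 kcal/mol below them, and from that complex the barriers here are counted. The depth of the complex is no sharp number here: in a double-zeta basis close partners borrow each other's basis functions, and that lowers both the complex and the transition state by a few kcal/mol against the separated molecules. This step's barrier reads 11.7 kcal/mol at B3LYP-D3(BJ)/def2-SVP and 15.3 kcal/mol at ωB97M-V/def2-TZVP, a move by +3.6 kcal/mol. Its class, 667 steps computed alike, has a median of +2.8 kcal/mol for that change, with eight of ten from +1.7 kcal/mol to +4.0 kcal/mol: this step lies inside that span. A next step of this class computed alike: its barrier at B3LYP-D3(BJ)/def2-SVP plus the class's median, give or take 1.2 kcal/mol, is what to expect at ωB97M-V/def2-TZVP: it held in eight of ten or more of these steps. On this step itself 11.7 kcal/mol with the median added gives 14.5 kcal/mol, 0.8 kcal/mol from the 15.3 kcal/mol at ωB97M-V/def2-TZVP: within that allowance; with nothing added the two barriers lie 3.6 kcal/mol apart; this step is itself among the 667 steps counted.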